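`[CH2:2]=[N+:4]=[N-:9].CC(=O)OC[C:7]1=[CH:6]CCCC1`

On the reacting double bond of each cyclohexene, C7 carries the group that varies and C6 carries one hydrogen. One partner is `CC(=O)OC[C:7]1=[CH:6]CCCC1`, with an acetoxymethyl group on C7. The other is `CCO[C:7]1=[CH:6]CCCC1`, with an ethoxy group on C7. Both meet diazomethane, `C=[N+]=[N-]`. As drawn, one reaction runs `[CH2:2]=[N+:4]=[N-:9].CC(=O)OC[C:7]1=[CH:6]CCCC1>>CC(=O)OC[C@:7]12CCCC[C@H:6]1[CH2:2][N:4]=[N:9]2` and the other `[CH2:2]=[N+:4]=[N-:9].CCO[C:7]1=[CH:6]CCCC1>>CCO[C@:7]12CCCC[C@H:6]1[CH2:2][N:4]=[N:9]2`. Two bonds form, C2-C6 and N9-C7, and a new five-membered ring closes. The change sits directly on C7, an atom that gains a bond. In the ethoxy member an oxygen is bonded to C7; in the acetoxymethyl member a methylene carbon is bonded to C7, and the ester oxygen stands beyond it.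

What should this change do, judging from the structures alone? The forecaster reasoned that the lone pair on the ethoxy oxygen would push electron density into the double bond, and that this would make the alkene a poorer acceptor for the dipole. It reasoned that N9 would have to bond to C7 in a mismatch of polarity, and it thought that conjugation would be lost on forming the tetrahedral C7. To the forecaster the acetoxymethyl group would act on C7 as an ordinary alkyl substituent. The forecaster concluded that the acetoxymethyl member would have the lower barrier, and it guessed a size for the gap.

For the energies, unless something else is named, an energy here is an electronic energy at ωB97M-V/def2-TZVP on geometries from B3LYP-D3(BJ)/def2-SVP in the gas phase and a barrier is counted from the separated molecules. As to the order of the two barriers, the blind forecast that the acetoxymethyl member would have the lower barrier holds: the barrier in electronic energy above the separated molecules at ωB97M-V/def2-TZVP//B3LYP-D3(BJ)/def2-SVP in the gas phase for the acetoxymethyl member, 18.3 kcal/mol, is lower than that for the ethoxy member, 24.2 kcal/mol. The blind forecast of 4.0 kcal/mol for the gap by which the acetoxymethyl member would lie below the other, both barriers taken in electronic energy above the separated molecules at ωB97M-V/def2-TZVP//B3LYP-D3(BJ)/def2-SVP in the gas phase, came out 1.9 kcal/mol too small, which counts as a hit. Between the two members, the calculation finds that the barrier in electronic energy above the separated molecules at ωB97M-V/def2-TZVP//B3LYP-D3(BJ)/def2-SVP in the gas phase of the ethoxy member lies 5.9 kcal/mol above that of the acetoxymethyl member.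

How far have C2-C6 and N9-C7 come at the transition state of each member, and how evenly? By bond order is meant the Wiberg bond order in the IAO basis, at B3LYP-D3(BJ)/def2-SVP. On that measure, the two members are about the same in the mean share of their change in bond order that the two forming bonds have made, the share of its change in bond order that C2-C6 has made, the share of its change in bond order that N9-C7 has made and the synchronicity, all at the transition state. Along the path, the transition state is early in both members.

Where does the step end, once the new ring is closed? In the calculation, the reaction energy in electronic energy between the separate, relaxed molecules of the two sides at ωB97M-V/def2-TZVP//B3LYP-D3(BJ)/def2-SVP in the gas phase for the ethoxy member, -36.2 kcal/mol, is higher than that for the acetoxymethyl member, -37.5 kcal/mol.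

How do the two barriers stand with the method behind the geometries? There, the barrier in electronic energy above the separated molecules at B3LYP-D3(BJ)/def2-SVP in the gas phase for the acetoxymethyl member, 13.9 kcal/mol, is lower than that for the ethoxy member, 19.9 kcal/mol.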